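Shown `[O:5]=[CH2:4].C[N:2]([CH3:6])[CH3:8]>>C[N:2]=[CH2:8].[OH:5][CH2:4][CH3:6]`, the forecaster thought of one cyclic group transfer. Partner A is `C[N:2]([CH3:6])[CH3:8]`, which bears N2, C6, C8 and H8, and partner B is `[CH2:4]=[O:5]`, which bears C4 and O5. Three methyl groups stand on N2 in partner A, and C6 and C8 are the carbons of two of them. In partner B, C4 and O5 make up a carbonyl group. C4-C6 forms and O5-H8 forms, while C6-N2 breaks and H8-C8 breaks. C8-N2 rises to a double bond, and C4-O5 drops to a single bond. N2 keeps its third methyl group and ends in an imine, with C8 as the methylene end. C6 ends as the methyl group on C4, and H8 ends on O5, so the second product is ethanol. The atoms C4, O5, H8, C8, N2 and C6 form a ring of six atoms at the transition state.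

The forecaster reasoned that a hydrogen could bridge two heavy atoms in such a ring with ease. It reasoned that a methyl carbon could bridge N2 and C4 only at great cost. The forecaster argued that C6 would have to be partly bonded to both atoms at once in an inverted arrangement. The forecaster judged the carbon-nitrogen bond to be strong and N2 to be a poor leaving group without prior activation. Help was expected only from the lone pair on N2 pushing toward C8 and from O5 accepting the hydrogen. The forecaster concluded that the step would be very costly, with a barrier beyond typical pericyclic values. The forecaster reasoned that the heavy-atom reorganisation would be the hard part. H8 was expected to stand roughly midway between C8 and O5, with H8-C8 noticeably stretched and O5-H8 partly formed. The forecaster pictured synchronous partial bonds. The forecaster concluded that the transition state would be central and neither clearly early nor clearly late.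

The level is ωB97M-V/def2-TZVP//B3LYP-D3(BJ)/def2-SVP in the gas phase and the energies are given in electronic energy, unless something else is named; a barrier is counted from the separated molecules. Between the two sides of the step, the calculation finds a -4.3 kcal/mol reaction energy in electronic energy between the separate, relaxed molecules of the two sides at ωB97M-V/def2-TZVP//B3LYP-D3(BJ)/def2-SVP in the gas phase. For the height of the climb, on the geometries optimised at B3LYP-D3(BJ)/def2-SVP, the saddle point's and those of the minima on both sides, the barrier in electronic energy above the separated molecules in the gas phase comes to 88.0 kcal/mol at B3LYP-D3(BJ)/def2-SVP, 97.5 kcal/mol at M06-2X/def2-TZVP and 98.4 kcal/mol at ωB97M-V/def2-TZVP. The blind forecast of 68.0 kcal/mol for the barrier in electronic energy above the separated molecules at ωB97M-V/def2-TZVP//B3LYP-D3(BJ)/def2-SVP in the gas phase lies 30.4 kcal/mol under the calculated value. At the saddle point, the electronic distortion energy of partner A at B3LYP-D3(BJ)/def2-SVP in the gas phase, 94.4 kcal/mol, is larger than that of partner B, 9.5 kcal/mol. Set against this stands an electronic interaction energy of -16.0 kcal/mol between the two distorted partners at the transition state at B3LYP-D3(BJ)/def2-SVP in the gas phase. The saddle point has a single imaginary frequency of 1086i cm-1, and the path runs in one stage. In that mode, O5-H8 makes up 58% of the stretching of the four forming and breaking bonds in the imaginary mode, and H8-C8 makes up 35% of the stretching of the four forming and breaking bonds in the imaginary mode.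

The oxygen side of the moving hydrogen shows O5-H8 at 0.97 Å at the product end of the path and then O5-H8 at 1.36 Å at the transition state. The forecast of 1.22 Å for O5-H8 is 0.14 Å shorter than the calculated value. For the bond to C8, the computed path has H8-C8 at 1.11 Å at the reactant end of the path and then H8-C8 at 1.23 Å at the transition state. The forecast of 1.38 Å for H8-C8 is 0.15 Å longer than the calculated value. Around C6, the optimised saddle point has C6-N2 at 2.21 Å and C4-C6 at 2.18 Å.

Charges are IAO charges and bond orders are Wiberg bond orders in the IAO basis, at B3LYP-D3(BJ)/def2-SVP. The two bonds that change order have a bond order of 1.32 for C8-N2 at the transition state and a bond order of 1.47 for C4-O5. Across the ring, partner A has given up 0.18 e of charge at the transition state, and the frontier orbitals stand thus: the gap from the HOMO of partner A to the LUMO of partner B at B3LYP-D3(BJ)/def2-SVP, 4.4 eV, is smaller than the gap from the HOMO of partner B to the LUMO of partner A at B3LYP-D3(BJ)/def2-SVP, 8.8 eV. For the carbon bonds, C4-C6 has made 44% of its change in bond order at the transition state, and C6-N2 has made 56% of its change in bond order. For the bonds to hydrogen, O5-H8 has made 34% of its change in bond order, and H8-C8 has made 39% of its change in bond order. Over the whole ring, the four forming and breaking bonds have made 43% of their change in bond order on average. The blind forecast that the transition state would be central holds: the saddle point is central.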